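Right, I begin at the reactant end of the path, where every bond stands as drawn. Two molecules lie in front of me, and this is the whole step: `C[C:4](=[O:8])[C:3](C(F)F)=[C:9]=[O:2].FC(F)(F)[CH:5]=[O:10]>>C[C:4]1=[C:3](C(F)F)[C:9](=[O:2])[O:10][C@H:5](C(F)(F)F)[O:8]1`. As drawn, from left to right, this step is a [4+2] cycloaddition of an alpha-oxoketene with a carbonyl compound to a 1,3-dioxin-4-one.

I take the partners one at a time. One is `C[C:4](=[O:8])[C:3](C(F)F)=[C:9]=[O:2]`. I walk along its chain. A methyl group sits on C4. C4 is double-bonded to O8. C4 is joined to C3 by a single bond. C3 carries the difluoromethyl group and is double-bonded to C9. C9 is double-bonded to O2, so C9 has two double bonds. The other partner is `FC(F)(F)[CH:5]=[O:10]`. C5 carries one hydrogen and the trifluoromethyl group, and C5 is double-bonded to O10.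

Now the far side of the arrow: `C[C:4]1=[C:3](C(F)F)[C:9](=[O:2])[O:10][C@H:5](C(F)(F)F)[O:8]1`. The product holds a six-membered ring. I walk round it and meet C4, C3, C9, O10, C5 and O8. I set that ring against the two partners. O8-C5 forms. C9-O10 forms. Those are the two new bonds. C4-C3 rises to a double bond. O8-C4 drops to a single bond. C3-C9 drops to a single bond. C5-O10 drops to a single bond. The methyl group stays on C4, and the difluoromethyl group stays on C3. C5 keeps its hydrogen and its trifluoromethyl group.

The drawing ends there. The path itself I have yet to walk, so I fix my terms. What follows is electronic energy at B3LYP-D3(BJ)/def2-SVP in the gas phase wherever nothing else is named, with each barrier counted from the complex of the two partners. By bond order is meant the Wiberg bond order in the IAO basis, by charge the IAO charge.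

I put my eye on the gap between O8 and C5 and the gap between C9 and O10. 1% into the stretch of the path in which the bonds change, the electronic energy at B3LYP-D3(BJ)/def2-SVP in the gas phase stands at 5.0 kcal/mol above the complex of the two partners; O8-C5 is 2.32 Å long (bond order 0.09), C9-O10 is 2.50 Å long (0.04).

Where on the path does the transition state lie? The transition state comes at 33% of the stretch of the path in which the bonds change.

How high is the top of the climb? The calculation finds a barrier in electronic energy above the complex of the two partners at B3LYP-D3(BJ)/def2-SVP in the gas phase that comes to 6.9 kcal/mol. Right beside it stands a barrier in electronic energy above the complex of the two partners at ωB97M-V/def2-TZVP//B3LYP-D3(BJ)/def2-SVP in the gas phase that comes to 9.9 kcal/mol.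

How far have the two forming bonds come at that transition state? The two forming bonds have made 18% of their change in bond order at the transition state, on average: by that measure (under 40% early, over 60% late) it is early; where it lies on the way, in per cent of the stretch, is another measure.

Do O8-C5 and C9-O10 change together, or one after the other? Along the path O8-C5 and C9-O10 change together.

Where in the stretch does each of the two reach its midpoint? O8-C5 is half changed at 56% of the stretch of the path in which the bonds change, and C9-O10 is half changed at 60% of that stretch.

I return to O8 and C5, and to C9 and O10. 74% into the stretch of the path in which the bonds change, the electronic energy at B3LYP-D3(BJ)/def2-SVP in the gas phase stands at 10.3 kcal/mol below the complex of the two partners; O8-C5 is 1.58 Å long (bond order 0.76), C9-O10 is 1.61 Å long (0.71). The point at 74% of that stretch is not the path's end: its energy stands 19.0 kcal/mol above the minimum at the product end of the path. I close on a -29.3 kcal/mol reaction energy in electronic energy between the minima at the two ends of the path at B3LYP-D3(BJ)/def2-SVP in the gas phase.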